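Student: Looking at `C[S@+:3]([CH2-:7])[CH2:4]/[CH:5]=[CH:9]/C>>C[S:3][CH2:7][C@H:9](C)[CH:5]=[CH2:4]`, which bonds have to be made and broken, and what becomes of the barrier of this step between two kinds of calculation?

Tutor: One bond has to be made, C9-C7, and one has to be broken, C4-S3. As drawn, from left to right, this step is a [2,3]-sigmatropic rearrangement of an allylic sulfonium or ammonium ylide. Start with the reactant, an open chain built around sulfur. S3 carries a formal positive charge and three different carbon groups: a methyl group that stays untouched, the methylene carbon C7, and the allylic methylene carbon C4. S3 is a stereocentre as drawn. C7 carries a formal negative charge, and S3 is its one neighbour besides its two hydrogens. From C4 the chain runs on to C5, and C5 is joined to C9 by a double bond drawn trans. C5 bears one hydrogen, and C9 bears one hydrogen and a methyl group.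

Now take the changes one at a time. The new bond C9-C7 links the negatively charged carbon to the methyl-bearing alkene carbon. The C4-S3 bond is lost in the same step, and C4 parts from sulfur. C5-C4 rises to a double bond, and C9-C5 drops to a single bond. At the saddle point the reacting atoms C7, S3, C4, C5 and C9 form a ring of five atoms.

The product, `[CH2:4]=[CH:5][C@@H:9](C)[CH2:7][S:3]C`, is a neutral thioether: S3 now bears the methyl group and C7 and is uncharged, C9 is a new stereocentre, and C4 is the methylene end of a terminal alkene.

Gas phase, electronic energies, barriers from the reactant at its lowest located minimum; the geometries come from B3LYP-D3(BJ)/def2-SVP. Between B3LYP-D3(BJ)/def2-SVP and B3LYP-D3(BJ)/def2-TZVP this step's barrier moves by +1.7 kcal/mol: from 1.2 kcal/mol to 2.9 kcal/mol. Over 31 steps of the class, computed alike, that change has a median of +1.7 kcal/mol; its middle eight tenths run from -0.1 kcal/mol to +2.3 kcal/mol: this step lies inside that span. In eight of ten or more of these steps the class's median, added to the barrier at B3LYP-D3(BJ)/def2-SVP, gave the barrier at B3LYP-D3(BJ)/def2-TZVP to within 1.8 kcal/mol: on a next step of the class computed alike allow for that much. On this step itself 1.2 kcal/mol with the median added gives 2.9 kcal/mol, 0.0 kcal/mol from the 2.9 kcal/mol at B3LYP-D3(BJ)/def2-TZVP: within that allowance; without the median added the miss is 1.7 kcal/mol; this step is one of the 31 steps counted.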